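`CC(=O)N[C@H](C[C:3](c1cc(Cl)cs1)=[O:9])c1ccc(Cl)cc1.[FeH2:4]<-1<-2(<-[C-]#[O+])<-[P:7](CC[NH:8]2CC[P:5]1(C(C)C)C(C)C)(C(C)C)C(C)C`

I start at the metal, where Fe4 carries the hydrogens H4a and H4b, and a ketone accompanies the complex: `CC(=O)N[C@H](C[C:3](c1cc(Cl)cs1)=[O:9])c1ccc(Cl)cc1.[FeH2:4]<-1<-2(<-[C-]#[O+])<-[P:7](CC[NH:8]2CC[P:5]1(C(C)C)C(C)C)(C(C)C)C(C)C>>CC(=O)N[C@H](C[C@@H:3](c1cc(Cl)cs1)[O-:9])c1ccc(Cl)cc1.[FeH+:4]<-1<-2(<-[C-]#[O+])<-[P:7](C(C)C)(CC[NH:8]1CC[P:5]2(C(C)C)C(C)C)C(C)C`. At the start Fe4 carries carbon monoxide and an amine pincer with two diisopropylphosphino arms. The source of the coordinates and energies is OrbMol v2, which is a neural network potential. I read on: N8 carries H8, and the ketone carbon C3 sits between a chlorothiophene ring and a chain bearing an amide. At the start the two molecules form a single complex. By the drawing, C3-H4b forms while Fe4-H4b breaks. The change drawn is a hydride transfer from iron to a carbonyl carbon, which gives an ion pair. All three points were computed with paired spins, as a singlet.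

The forecaster saw the drawing, the kind of step, the method and a note on the starting form, and no number. The forecaster reasoned that H4a and H4b sat opposite each other on iron, each weakening the other's hold, which made H4b unusually ready to leave as hydride. It judged that carbon monoxide drew some density away, but that the electron-rich phosphine arms kept the metal a good donor, and that the ketone had no need to sit on iron. It expected H8 on N8, beside H4b, to hold O9 from outside and steady the growing alkoxide, and it reasoned that the amide hydrogen might add a second hydrogen bond. The forecaster judged that the chlorothiophene ring made the ketone fairly electrophilic, although it noted that the carbonyl lost its conjugation with that ring on reduction. It reasoned that separating charge in the gas phase was costly, yet it expected the pair to stay tight, H4a to remain a strong donor, and the new carbon-hydrogen bond and the hydrogen bonding nearly to repay the lost iron-hydride bond and the charge separation. The forecaster therefore pictured a modest barrier and a slightly uphill step, with a somewhat late saddle and the hydride still between the centres.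

OrbMol v2 approximates ωB97M-V/def2-TZVPD, and a small network trained at that level on similar steps corrected the electronic energies. Electronic energies contain no zero-point energy, and a hydrogen moves in this step. The zero is the first minimum, with gas-phase electronic energy. I face a climb of 12.3 kcal/mol to the saddle point. One conformer and arrangement of the partners was followed, and a lower one may exist. The guess of 9.0 kcal/mol for the barrier ended up 3.3 kcal/mol too low. Now I go to the end of the step. Counted from the start, the final form is 5.5 kcal/mol higher. For end minus start the forecast came to 3.0 kcal/mol, 2.5 kcal/mol too low. The step ends at an ion pair, in which O9 is held by H8 on N8. Though it is not drawn, at the end H4b is still held by Fe4 as well. I go back to the saddle point and follow H4b. At the top of the barrier C3-H4b measures 1.64 Å. The guess for C3-H4b at the saddle point, 1.55 Å, ended up 0.09 Å too short. At the top of the barrier Fe4-H4b stands at 1.68 Å. The forecast of 1.75 Å for Fe4-H4b in the transition structure lay 0.07 Å too long. Next I check the amine side. O9···H8 is 1.80 Å at the top of the barrier. N8-H8 is 1.03 Å at the top of the barrier, and O9-C3 stands at 1.25 Å at the top of the barrier. I finish with the iron contacts. Fe4-N8 comes to 2.06 Å at the top of the barrier, and Fe4-P5 is 2.21 Å at the top of the barrier. Fe4-P7 measures 2.25 Å at the top of the barrier, and Fe4-H4a is 1.53 Å at the top of the barrier. Bond lengths at the start and the end are left out, as too few were checked.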